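The bonds that have to be made and broken are read from the labels of the reaction as drawn: `CC(=O)N(C)c1ccc(-[c:3]2[n:2][s:1][c:7](=O)[o:9]2)s1>>CC(=O)N(C)c1ccc([C:3]#[N+:2][S-:1])s1.O=[C:7]=[O:9]`. The step drawn here, read from left to right, is a loss of carbon dioxide from a 1,3,4-oxathiazol-2-one to a nitrile sulfide. Two bonds break, C3-O9 and S1-C7, and the drawn structures show no bond forming between atoms that start apart. The reactant carries a five-membered ring built from C3, N2, S1, C7 and O9, joined in that sequence and closed from O9 back to C3. C3 is bonded to N2 and O9 and bears a thiophene ring, attached through a carbon next to the thiophene sulfur. S1 stands between N2 and C7. C7 is a carbonyl carbon: besides S1 and O9 it bears an unlabelled exocyclic oxygen by a double bond. The other carbon next to the thiophene sulfur bears an amide nitrogen, and this nitrogen holds a methyl group and an acetyl group. The amide group and the thiophene ring are drawn unchanged on both sides, and the nitrogen-sulfur bond of the five-membered ring remains. Cutting C3-O9 and S1-C7 divides that ring into two fragments. One is carbon dioxide, in which C7 now bears O9 and the formerly exocyclic oxygen, each by a double bond. The other is the nitrile sulfide: C3 is joined to N2 by a triple bond and keeps its thiophene substituent, N2 bears a formal positive charge, and S1, now terminal and bonded to N2 alone, bears a formal negative charge. Geometries from B3LYP-D3(BJ)/def2-SVP; on them electronic energies in the gas phase, barriers from the reactant at its lowest located minimum. This step's barrier is 32.4 kcal/mol at B3LYP/def2-SVP and 32.2 kcal/mol at B3LYP-D3(BJ)/def2-SVP: it moves by -0.2 kcal/mol. That move has a median of -0.2 kcal/mol in its class (170 steps computed alike) and runs from -0.4 kcal/mol to -0.1 kcal/mol in eight of ten: this step lies inside that span. Between B3LYP/def2-SVP and B3LYP-D3(BJ)/def2-SVP the class's median move is small, -0.2 kcal/mol: on a next step of this class computed alike it is the allowance that counts: 0.2 kcal/mol around the barrier at B3LYP/def2-SVP with the median added, as in eight of ten or more of these steps. On this step itself 32.4 kcal/mol with the median added gives 32.2 kcal/mol, 0.0 kcal/mol from the 32.2 kcal/mol at B3LYP-D3(BJ)/def2-SVP: within that allowance; taken as it is, the barrier at B3LYP/def2-SVP misses that at B3LYP-D3(BJ)/def2-SVP by 0.2 kcal/mol; this step is one of the 170 steps counted. With the geometries unchanged, a better level, ωB97M-V/def2-TZVP, gives this step a barrier of 39.8 kcal/mol.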